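`[C:6]1([O:5][C@:7]([CH2:4][CH2:12][C@@H:1]1[C:11]#N)([c:3]1[nH]c2ccccc2[n:10]1)[CH3:2])([CH3:9])[CH3:8]`

The groups stay where they are on both sides of the step: the nitrile on C1, the methyl groups C8 and C9 on C6, and the methyl C2 and the benzimidazole on C7. The configurations at C1 and C7 also stay as drawn. The molecule is `[C:6]1([O:5][C@:7]([CH2:4][CH2:12][C@@H:1]1[C:11]#N)([c:3]1[nH]c2ccccc2[n:10]1)[CH3:2])([CH3:9])[CH3:8]`.

No bond forms or breaks: this is a tetrahydropyran ring moving out of its chair. The moving part is the ring itself, C7-C4-C12-C1-C6-O5, closed by the bond from O5 back to C7. OrbMol v2 (a neural network potential) produced both energies and geometries. The chair is the one in which C2 on C7 is equatorial, C3 on C7 is axial, C11 on C1 is axial, C8 on C6 is equatorial and C9 on C6 is axial. The path starts from this chair, which need not be the lower one.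

The forecaster looked at C7 and C6, the fully substituted carbons flanking O5, and judged that the axial benzimidazole on C7 and the axial methyl C9 on C6 pointed the same way across the oxygen, a serious contact that left the start strained even if the flat ring turned a face toward C9. The slim nitrile C11 on C1, pointing the opposite way, seemed to cost little, and its gauche contact with the equatorial methyl on C6 looked likely to change only modestly along the path. The forecaster took the unsubstituted ring as a yardstick, with torsions on one side nearly eclipsed in the half-chair-like transition region. Opening the torsions around O5 was thought to splay C3 and C9 apart, releasing part of the starting strain on the way up. Against this stood the eclipsing around C6 and C1, where methyls and nitrile had to pass each other. The soft torsions at the ring oxygen seemed a further help, while the weak attraction between the hydrogen-bearing nitrogen of the benzimidazole and O5 was judged to persist and hardly matter. On balance the forecaster reckoned that relief outweighed the added eclipsing and placed the barrier somewhat below that of the parent ring.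

What shape does the ring reach? From the chair the ring moves to a twist-boat. A turn about C7-C3 comes with the motion. The potential was built to copy ωB97M-V/def2-TZVPD. In the chair the ring's puckering amplitude is 0.53 Å, at the transition state 0.55 Å, in the twist-boat 0.73 Å. How high does the barrier lie? Values are gas-phase electronic energy, counted from the starting form. The path crosses a saddle point 8.1 kcal/mol above the start. The barrier comes from a single initial conformer. The forecast can now be scored. The guess for the barrier, 8.5 kcal/mol, ended up 0.4 kcal/mol too high. The end lies at -0.9 kcal/mol against the start, which counts as level. The step ends short of the other chair, which was not calculated.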